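The step as drawn is `CC[N+:3](=[CH2:6])[O-:9].COC[N:7]=[CH2:1]>>CC[N:3]1[CH2:6][CH2:1][N:7](COC)[O:9]1`. On the left, N3 carries an ethyl group and a formal positive charge, and its neighbours are the methylene carbon C6 and the oxygen O9, which carries a formal negative charge. In the partner, N7 carries a methoxymethyl group and is doubly bonded to the methylene end C1. Two bonds form, C6-C1 and O9-N7. C6-N3 and C1-N7 each drop to a single bond. The product `CC[N:3]1[CH2:6][CH2:1][N:7](COC)[O:9]1` contains a five-membered ring, with the ethyl group on N3 and the methoxymethyl group on N7.

The step drawn here, read from left to right, is a 1,3-dipolar cycloaddition of a nitrone to an imine. This way round is one of two ways in which these two partners could add; calculation alone does not settle which way such partners take in an experiment.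

How high is the barrier of this step, and what becomes of that height when the kind of energy changes? And what happens to it when the count begins at another starting point?

To begin, what follows is electronic energy at ωB97M-V/def2-TZVP on geometries from B3LYP-D3(BJ)/def2-SVP in the gas phase, with each barrier counted from the separated molecules, wherever nothing else is named. The step has a 19.8 kcal/mol barrier at ωB97M-V/def2-TZVP//B3LYP-D3(BJ)/def2-SVP in the gas phase, in electronic energy, above the separated molecules.

Zero-point energy comes next, and the same saddle point has a 21.6 kcal/mol barrier at ωB97M-V/def2-TZVP//B3LYP-D3(BJ)/def2-SVP in the gas phase, in electronic energy with zero-point energy, above the separated molecules. Enthalpy brings a 20.9 kcal/mol barrier at ωB97M-V/def2-TZVP//B3LYP-D3(BJ)/def2-SVP in the gas phase, in enthalpy, above the separated molecules. Passing to free energy, the calculation finds a 33.9 kcal/mol barrier at ωB97M-V/def2-TZVP//B3LYP-D3(BJ)/def2-SVP in the gas phase, in free energy (harmonic, 1 atm), above the separated molecules.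

The treatment of low modes after Grimme gives each vibration an entropy between that of a harmonic oscillator and that of a free rotor, closer to the rotor the softer the vibration, while zero-point energy and enthalpy stay harmonic. With that treatment the step has a 34.6 kcal/mol barrier at ωB97M-V/def2-TZVP//B3LYP-D3(BJ)/def2-SVP in the gas phase, in free energy (low modes after Grimme, 1 atm), above the separated molecules.

The standard state remains to be changed. The harmonic treatment then brings a 32.0 kcal/mol barrier at ωB97M-V/def2-TZVP//B3LYP-D3(BJ)/def2-SVP in the gas phase, in free energy (harmonic, 1 M), above the separated molecules. The treatment after Grimme brings a 32.7 kcal/mol barrier at ωB97M-V/def2-TZVP//B3LYP-D3(BJ)/def2-SVP in the gas phase, in free energy (low modes after Grimme, 1 M), above the separated molecules.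

All of these numbers count from the separated molecules. What does the count give when it begins at the complex of the two partners? From that zero the step has a 24.9 kcal/mol barrier at ωB97M-V/def2-TZVP//B3LYP-D3(BJ)/def2-SVP in the gas phase, in electronic energy, above the complex of the two partners. Free energy on the same zero brings a 29.4 kcal/mol barrier at ωB97M-V/def2-TZVP//B3LYP-D3(BJ)/def2-SVP in the gas phase, in free energy (harmonic, 1 atm), above the complex of the two partners. With low modes after Grimme the figure is a 27.9 kcal/mol barrier at ωB97M-V/def2-TZVP//B3LYP-D3(BJ)/def2-SVP in the gas phase, in free energy (low modes after Grimme, 1 atm), above the complex of the two partners.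

How far apart do the two zeros lie? Counted from the complex of the two partners the barrier in electronic energy at B3LYP-D3(BJ)/def2-SVP in the gas phase is 8.1 kcal/mol higher than counted from the separated molecules. Keep basis-set superposition in mind: with a double-zeta basis, partners that sit close use each other's basis functions, so the complex and the saddle point both come out a few kcal/mol too low relative to the separated molecules.

Where does the step lead? The step has a reaction energy of 7.5 kcal/mol at B3LYP-D3(BJ)/def2-SVP in the gas phase, in electronic energy, between the minima at the two ends of the path. The path has a reaction energy of 2.3 kcal/mol at ωB97M-V/def2-TZVP//B3LYP-D3(BJ)/def2-SVP in the gas phase, in electronic energy, between the minima at the two ends of the path.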